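I begin with what sits on the ring of `C[C@@H:7]1[CH:1]=[C:4](c2ccccc2F)[CH2:8][C:6](=O)[O:3]1`. C7 carries a methyl group and one hydrogen. C7 is also bonded to the ring oxygen O3. Beside it stands C1, a ring carbon with one hydrogen, double-bonded to C4. C4 carries the aryl group, a phenyl ring with a fluorine beside its point of attachment. C8 is a methylene group between C4 and the carbonyl carbon C6. C6 is also bonded to O3. The ring has six atoms.

Now I write the step out. One path is `C[C@@H:7]1[CH:1]=[C:4](c2ccccc2F)[CH2:8][C:6](=O)[O:3]1>>C/[CH:7]=[CH:1]/[C:4](c1ccccc1F)=[CH2:8].O=[C:6]=[O:3]`. The other path is `C[C@H:7]1[CH:1]=[C:4](c2ccccc2F)[CH2:8][C:6](=O)[O:3]1>>C/[CH:7]=[CH:1]\[C:4](c1ccccc1F)=[CH2:8].O=[C:6]=[O:3]`. Its reactant is drawn with the opposite configuration at C7. The two drawn reactants are mirror images, and either enantiomer can take either path.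

I list the changes, and they are the same on both paths. C8-C6 breaks. C7-O3 breaks. C8-C4 rises to a double bond. C1-C7 rises to a double bond. O3-C6 rises to a double bond. C4-C1 drops to a single bond. Carbon dioxide leaves, and a diene stays behind.

Where is the fork, then? It lies in the drawn geometry of the C1-C7 double bond. On the E-alkene path, the methyl group and C4 stand on opposite sides of it. On the Z-alkene path, they stand on the same side.

From these structures alone the forecaster reasoned that the methyl group on the Z-alkene path would be pushed toward the aryl group on C4, which is mistaken for the opening ring: there the methyl group turns inward toward C8, while the aryl group points outward. On that premise, the forecaster expected that this contact would already be present at the transition state. The forecaster reasoned that the E-alkene path would keep the methyl group away from the aryl group. It judged that the departing carbon dioxide would not tell the paths apart. It reasoned that the two reactants would be equal in energy, and that the gap would come from the transition states alone. The forecaster expected that the E-alkene path would have the lower barrier, and it guessed a size for the gap.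

The level is ωB97M-V/def2-TZVP//B3LYP-D3(BJ)/def2-SVP in the gas phase and the energies are given in electronic energy, unless something else is named; a barrier is counted from the reactant at its lowest located minimum. The blind forecast that the E-alkene path would have the lower barrier holds: the barrier in electronic energy above the reactant at its lowest located minimum at ωB97M-V/def2-TZVP//B3LYP-D3(BJ)/def2-SVP in the gas phase on the E-alkene path, 38.5 kcal/mol, is lower than that on the Z-alkene path, 47.2 kcal/mol. As for the size of the gap, the blind forecast of 3.5 kcal/mol for the gap by which the E-alkene path would lie below the other, both barriers taken in electronic energy above the reactant at its lowest located minimum at ωB97M-V/def2-TZVP//B3LYP-D3(BJ)/def2-SVP in the gas phase, came out 5.2 kcal/mol too small.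

I write the outcome down. The E-alkene path is favoured over the Z-alkene path, of the paths computed. In the calculation, the barrier in electronic energy above the reactant at its lowest located minimum at ωB97M-V/def2-TZVP//B3LYP-D3(BJ)/def2-SVP in the gas phase of the E-alkene path lies 8.7 kcal/mol below that of the Z-alkene path.

I commit to that and look inside the two transition states. I need a convention for bonds and atoms. Charges are IAO charges and bond orders are Wiberg bond orders in the IAO basis, at B3LYP-D3(BJ)/def2-SVP.

Where does each transition state stand along its path? The transition state is central in both paths.

I take the E-alkene path now. Two bonds break there: C8-C6 and C7-O3. At the E-alkene transition state, C7-O3 is further along than C8-C6.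

I turn to the Z-alkene path with the same two bonds in mind. C7-O3 is further along than C8-C6 at the Z-alkene transition state.

Now I lay the two transition states beside each other, atom by atom. The two paths are about the same in the share of its change in bond order that C8-C6 has made, the share of its change in bond order that C7-O3 has made, the charge on C8, the charge on C7, the charge on O3 and the charge on C6, all at the transition state.

Then come the two product sides, a diene and carbon dioxide in each case. The reaction energy in electronic energy between the separate, relaxed molecules of the two sides at ωB97M-V/def2-TZVP//B3LYP-D3(BJ)/def2-SVP in the gas phase on the Z-alkene path, 6.7 kcal/mol, is higher than that on the E-alkene path, 3.9 kcal/mol.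

One more check remains for the two barriers. The barrier in electronic energy above the reactant at its lowest located minimum at B3LYP-D3(BJ)/def2-SVP in the gas phase on the E-alkene path, 32.3 kcal/mol, is lower than that on the Z-alkene path, 40.4 kcal/mol.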